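For the step `C/[CH:1]=[N:5]/[CH3:7].NC[N:2]=[CH2:4]>>C[CH:1]([N:2](CN)[CH3:4])[N:5]=[CH2:7]`, how high is the barrier at each of three levels of theory, and what does going from one level to another do to it?

Two bonds have to be made, C4-H7 and N2-C1, and one has to be broken, C7-H7. Hydrogen H7 leaves the methyl group on N5 in `C/[CH:1]=[N:5]/[CH3:7]`, where that group's carbon is C7, and arrives on the methylene end C4 of `[CH2:4]=[N:2]CN`. Three further bonds change in the drawn structures: C7-N5 rises to a double bond, C1-N5 drops to a single bond, and C4-N2 drops to a single bond. In the product `[CH2:7]=[N:5][CH:1](C)[N:2]([CH3:4])CN`, C1 carries both N2 and N5, C4 is a methyl group on N2, and C7 is a methylene end on N5. At the saddle point the reacting atoms C1, N2, C4, H7, C7 and N5 form a ring of six atoms.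

That saddle point and the minima on both sides were optimised at B3LYP-D3(BJ)/def2-SVP in the gas phase. The other two levels, B3LYP/def2-SVP and M06-2X/def2-TZVP, are single points on those geometries. Two things are open. What does each of the other levels do to the barrier? And how high does the barrier stand at each level?

What follows is electronic energy at B3LYP-D3(BJ)/def2-SVP in the gas phase wherever nothing else is named, with each barrier counted from the separated molecules. Take first the level with the same basis set as the geometry's own. Going from B3LYP-D3(BJ)/def2-SVP to B3LYP/def2-SVP//B3LYP-D3(BJ)/def2-SVP, in electronic energy in the gas phase, raises the barrier, counted from the separated molecules, by 7.0 kcal/mol. Next comes the level with another functional and another basis set. Going from B3LYP-D3(BJ)/def2-SVP to M06-2X/def2-TZVP//B3LYP-D3(BJ)/def2-SVP, in electronic energy in the gas phase, raises the barrier, counted from the separated molecules, by 6.4 kcal/mol.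

The barriers themselves remain, starting from the geometry's own level and keeping the same order of levels. On the geometries optimised at B3LYP-D3(BJ)/def2-SVP, the saddle point's and those of the minima on both sides, the barrier in electronic energy above the separated molecules in the gas phase comes to 31.1 kcal/mol at B3LYP-D3(BJ)/def2-SVP, 38.1 kcal/mol at B3LYP/def2-SVP and 37.6 kcal/mol at M06-2X/def2-TZVP.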